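`Fc1ccccc1[C:3]#[N+:7][S-:9].NC(=O)[CH:2]=[CH2:6]`

Let us put one position on the board: the group on C3. We try four groups there: 2-fluorophenyl, (methoxycarbonyl)methyl, propyl and 4-chlorophenyl. The partner stays the same throughout, `C=CC(N)=O`, and we write one member out in full: `Fc1ccccc1[C:3]#[N+:7][S-:9].NC(=O)[CH:2]=[CH2:6]>>NC(=O)[C@H:2]1[C:3](c2ccccc2F)=[N:7][S:9][CH2:6]1`.

What do all four share? In each, C3 carries a triple bond to N7, N7 carries the formal plus charge and S9 the formal minus charge. Two bonds form, C3-C2 and S9-C6. C3-N7, drawn triple, is drawn double in the product, and C2-C6 drops to a single bond. Each product, such as `COC(=O)C[C:3]1=[N:7][S:9][CH2:6][C@H:2]1C(N)=O`, holds a five-membered ring with three carbons, one nitrogen and one sulfur. The amide group stays on C2, right beside C3 in that ring.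

Where do the members differ? In the group on C3 alone, and C3 is itself a reacting atom. Two members put a ring carbon on C3: `Fc1ccccc1[C:3]#[N+:7][S-:9]` has its fluorine on the ring carbon next door to that one, and `[S-:9][N+:7]#[C:3]c1ccc(Cl)cc1` has its chlorine on the ring carbon opposite. Two members put a methylene carbon on C3: `CCCC#[N+][S-]` continues as a plain chain, and `COC(=O)CC#[N+][S-]` has the ester group on that methylene carbon.

How high is the climb in each pair? We fix the convention now: barriers are counted from the separated molecules; unless something else is named they are given in electronic energy, in the gas phase, at ωB97M-V/def2-TZVP//B3LYP-D3(BJ)/def2-SVP. We start with one member from each pair: the barrier in electronic energy above the separated molecules at ωB97M-V/def2-TZVP//B3LYP-D3(BJ)/def2-SVP in the gas phase for the 2-fluorophenyl member, 3.9 kcal/mol, is higher than that for the (methoxycarbonyl)methyl member, 1.1 kcal/mol. Then come the remaining two, again one from each pair: the barrier in electronic energy above the separated molecules at ωB97M-V/def2-TZVP//B3LYP-D3(BJ)/def2-SVP in the gas phase for the propyl member, 2.7 kcal/mol, and that for the 4-chlorophenyl member, 3.0 kcal/mol, are about the same. Between them the four members span a range of 2.8 kcal/mol between the lowest and the highest value of the barrier in electronic energy above the separated molecules at ωB97M-V/def2-TZVP//B3LYP-D3(BJ)/def2-SVP in the gas phase in the series.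

Which other quantity changes from member to member along with the barrier? We take the reaction energy next. In rising order of the reaction energy in electronic energy between the separate, relaxed molecules of the two sides at ωB97M-V/def2-TZVP//B3LYP-D3(BJ)/def2-SVP in the gas phase: the (methoxycarbonyl)methyl member, -57.2 kcal/mol; the 4-chlorophenyl member, -53.6 kcal/mol; the 2-fluorophenyl member, -51.5 kcal/mol; the propyl member, -50.0 kcal/mol.

Now we turn to the saddle point, and we want a measure for it: by bond order is meant the Wiberg bond order in the IAO basis, at B3LYP-D3(BJ)/def2-SVP. Where on the path does the saddle point stand? The transition state is early in all four members. Which of the two new bonds has come further, C3-C2 or S9-C6? S9-C6 and C3-C2 are about equally far along at the transition state of the 4-chlorophenyl member, and S9-C6 and C3-C2 are about equally far along at the transition state of the (methoxycarbonyl)methyl member. At the transition state of the propyl member, S9-C6 and C3-C2 are about equally far along. For the remaining member, C3-C2 stands at 28% of its change in bond order at the transition state of the 2-fluorophenyl member, and S9-C6 stands at 35% of its change in bond order.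

And the distances themselves? The optimised saddle points show 2.25 Å for C3-C2 and 2.57 Å for S9-C6, and 2.26 Å for C3-C2 and 2.65 Å for S9-C6 at the transition state of the (methoxycarbonyl)methyl member. The other two show 2.26 Å for C3-C2 and 2.60 Å for S9-C6 at the transition state of the propyl member, and 2.29 Å for C3-C2 and 2.62 Å for S9-C6 at the transition state of the 4-chlorophenyl member.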